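Let us begin with what the forecaster could see, and what it could not. You get the same view: the structures and the bonds that change. Not one number from the calculation was in its hands. Here is the reaction as drawn: `C/[N:8]=[C:9](C)/[CH:6]=[C:2](/c1cccc(C#N)c1)[CH3:1]>>C[NH:8]/[C:9](C)=[CH:6]\[C:2](c1cccc(C#N)c1)=[CH2:1]`.

Read the left side along the chain. C2 carries the methyl carbon C1, the aryl ring with its cyano group, and a double bond to C6. C6 is joined to C9, which carries a methyl group and a double bond to N8, and N8 bears a methyl group of its own. H1 is bonded to C1. What must change? H1-C1 breaks and H1-N8 forms. On the right side, C1-C2 and C6-C9 have become double bonds, while C2-C6 and C9-N8 have dropped to single bonds. As drawn, from left to right, this step is a [1,5] sigmatropic shift of hydrogen from a methyl group, cis to the imine carbon and facing the lone pair of nitrogen, to the nitrogen of a 1-azadiene, giving a dienamine.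

Now reason as the forecaster did. Where should the cost of the step lie? The forecaster reasoned that the carbon-hydrogen bond would have to stretch before the new bond gave anything back. It argued that the lone pair of nitrogen could begin to accept the hydrogen at long range. The forecaster judged that the strong new bond to nitrogen should help as well. It expected the product to be roughly as stable as the reactant. The transition state should then sit near the middle of the path, with the hydrogen bridging the two ends. From this it guessed a figure for the barrier and a length for each of the two bonds to H1.

Time to open the calculation. One convention comes ahead of any energy: unless something else is named, an energy here is a free energy (harmonic, 1 M) at B3LYP-D3(BJ)/def2-TZVP on geometries from B3LYP-D3(BJ)/def2-SVP in the gas phase and a barrier is counted from the reactant at its lowest located minimum.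

How high is the climb? For this step the calculation gives a barrier that comes to 22.6 kcal/mol above the reactant at its lowest located minimum, in free energy (harmonic, 1 M) at B3LYP-D3(BJ)/def2-TZVP//B3LYP-D3(BJ)/def2-SVP in the gas phase. The blind forecast of 31.0 kcal/mol for the barrier in free energy (harmonic, 1 M) above the reactant at its lowest located minimum at B3LYP-D3(BJ)/def2-TZVP//B3LYP-D3(BJ)/def2-SVP in the gas phase proved 8.4 kcal/mol too high. The step as a whole comes with a 2.0 kcal/mol reaction energy between the reactant and the product, each at its lowest located minimum, in free energy (harmonic, 1 M) at B3LYP-D3(BJ)/def2-TZVP//B3LYP-D3(BJ)/def2-SVP in the gas phase.

What does the saddle point look like? The optimised structure has a single imaginary frequency of 1773i cm-1. The path runs in one stage.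

Take the bond that breaks. The path opens with an H1-C1 distance of 1.10 Å at the reactant end of the path, and next comes an H1-C1 distance of 1.38 Å at the transition state. The forecast of 1.38 Å for H1-C1 proved exactly right, which counts as a hit. Now turn to the bond that forms, which shows an H1-N8 distance of 1.32 Å. The forecast of 1.32 Å for H1-N8 proved exactly right, which counts as a hit. The path closes with an H1-N8 distance of 1.02 Å at the product end of the path.

You need one more definition for what comes next: the bond orders are of Wiberg's kind, in the IAO basis and the charges are IAO charges, at B3LYP-D3(BJ)/def2-SVP.

What do the atoms carry? On the migrating atom you start from H1 with a charge of 0.17 e at the reactant end of the path and come to H1 with a charge of 0.22 e at the transition state. The carbon end goes from C1 with a charge of -0.40 e at the reactant end of the path to C1 with a charge of -0.47 e at the transition state. The nitrogen end goes from N8 with a charge of -0.29 e at the reactant end of the path to N8 with a charge of -0.27 e at the transition state.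

Now look along the chain. There you find a C1-C2 bond order of 1.29 and a C6-C9 bond order of 1.29. Beside them stand a C2-C6 bond order of 1.45 and a C9-N8 bond order of 1.52.

And the two bonds to the hydrogen? The saddle point has an H1-N8 bond order of 0.44 and an H1-C1 bond order of 0.45. How far has each one come? H1-N8 has made 49% of its change in bond order, and H1-C1 has made 52% of its change in bond order. On average the two forming and breaking bonds stand at 50% of their change in bond order. The blind forecast that the transition state would be central holds: the transition state is central.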